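Bonds to make and bonds to break: you read them off the labels in `C[C:4](=O)[C@@H:9](O)/[C:6](C)=[CH:1]/O>>C[C:4](=O)[C:6]1(C)[C@@H:1](O)[C@@H:9]1O`. Steps of two public data sets, computed anew, with the same pattern of forming, breaking and order-changing bonds between the same elements make up its class.

So which bonds are they? C9-C1 forms, C4-C6 forms and C9-C4 breaks. C6-C1 drops to a single bond.

What do you start from? The reactant is an open chain, and you can walk along it from the methyl group on C4. C4 is a ketone carbon: it bears that methyl group and the carbonyl oxygen, and its third bond goes to C9. What sits on C9? One hydrogen and one hydroxyl group, with C4 on one side and C6 on the other. C6 bears a methyl group of its own and is joined to C1 by the double bond. C1 carries one hydrogen and one hydroxyl group. C6 and C1 are the two carbons of an enol. Look at the connections among the four reacting carbons in the reactant: C9 and C1 are both bonded to C6, and C4 is bonded to C9 alone.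

At the saddle point the reacting atoms form a ring of four atoms.

What is new in the product? C9-C1 closes a three-membered carbon ring of C1, C6 and C9. C4-C6 is a new bond, and C6 now bears the acetyl group and the methyl group. C1 and C9 each bear one hydrogen and one hydroxyl group on that ring.

Both barriers are electronic energies in the gas phase, counted from the minimum at the reactant end of the path, on geometries from B3LYP-D3(BJ)/def2-SVP. This step's barrier is 77.9 kcal/mol at M06-2X/def2-TZVP and 78.1 kcal/mol at ωB97M-V/def2-TZVP: it moves by +0.2 kcal/mol. Its class, 256 steps computed alike, has a median of +0.8 kcal/mol for that change, with eight of ten from -0.4 kcal/mol to +2.1 kcal/mol: this step lies inside that span. What to allow for on a next step of this class computed alike: 1.3 kcal/mol around the barrier at M06-2X/def2-TZVP with the class's median added, as in eight of ten or more of these steps. On this step itself 77.9 kcal/mol with the median added gives 78.7 kcal/mol, 0.6 kcal/mol from the 78.1 kcal/mol at ωB97M-V/def2-TZVP: within that allowance; with nothing added the two barriers lie 0.2 kcal/mol apart; this step is itself among the 256 steps counted.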